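What barrier and what reaction energy does the step `Clc1ccc([N:8]=[N+:6]=[N-:3])cc1.CC(=O)O[CH:4]=[CH2:1]>>CC(=O)O[C@H:4]1[N:8](c2ccc(Cl)cc2)[N:6]=[N:3][CH2:1]1` have at the level of its optimised structures, and what do two further levels give for the same structures?

The ring of the reacting atoms at the saddle point has five atoms: N8, N6, N3, C1 and C4. N8 is the azide nitrogen that carries the aryl ring, with the chlorine on the ring carbon opposite N8. N6 is the central azide nitrogen and N3 the terminal one. C4 is the alkene carbon that bears the ester oxygen, and C1 is its methylene end. Two bonds form: N8-C4 and N3-C1. As drawn, N8-N6 drops to a single bond, and C4-C1 drops to a single bond. C4 keeps its bond to the ester oxygen, and N8 keeps its bond to the aryl ring.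

The step drawn here, read from left to right, is a 1,3-dipolar cycloaddition of an azide to an alkene.

The saddle point and the minima on both sides were optimised at B3LYP-D3(BJ)/def2-SVP in the gas phase. Each further level is a single point on those structures. This leaves three questions open. How high is the barrier at the level of the optimisation? What is the reaction energy there? How far do the figures differ at the two further levels?

The setting, unless another is named: electronic energy, B3LYP-D3(BJ)/def2-SVP, the gas phase, with a barrier measured from the separated molecules.

The optimised structures yield a barrier that comes to 10.3 kcal/mol in electronic energy above the separated molecules at B3LYP-D3(BJ)/def2-SVP in the gas phase. Between reactants and product the calculation finds a reaction energy that comes to -31.4 kcal/mol in electronic energy between the separate, relaxed molecules of the two sides at B3LYP-D3(BJ)/def2-SVP in the gas phase.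

The basis set is the first thing to vary. B3LYP-D3(BJ)/6-31G(d) keeps the functional of the optimisation and uses another basis set. Single points with this pairing yield a barrier that comes to 8.1 kcal/mol in electronic energy above the separated molecules at B3LYP-D3(BJ)/6-31G(d)//B3LYP-D3(BJ)/def2-SVP in the gas phase. For the two ends of the step there is a reaction energy that comes to -33.6 kcal/mol in electronic energy between the separate, relaxed molecules of the two sides at B3LYP-D3(BJ)/6-31G(d)//B3LYP-D3(BJ)/def2-SVP in the gas phase. How far does this barrier stand from the one at the optimisation level? Set against B3LYP-D3(BJ)/def2-SVP, B3LYP-D3(BJ)/6-31G(d)//B3LYP-D3(BJ)/def2-SVP lowers the barrier, counted from the separated molecules, by 2.2 kcal/mol; both barriers are in electronic energy in the gas phase.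

The last level differs from the optimisation level in both functional and basis set. Its single points come to a barrier that comes to 15.5 kcal/mol in electronic energy above the separated molecules at ωB97X-D/6-311+G(d,p)//B3LYP-D3(BJ)/def2-SVP in the gas phase. The two ends of the step are separated by a reaction energy that comes to -35.2 kcal/mol in electronic energy between the separate, relaxed molecules of the two sides at ωB97X-D/6-311+G(d,p)//B3LYP-D3(BJ)/def2-SVP in the gas phase. The same question applies to this barrier. Set against B3LYP-D3(BJ)/def2-SVP, ωB97X-D/6-311+G(d,p)//B3LYP-D3(BJ)/def2-SVP raises the barrier, counted from the separated molecules, by 5.2 kcal/mol; both barriers are in electronic energy in the gas phase.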